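Which bonds have to be made in `COC[N:3]=[N+:8]=[N-:7].COB(OC)[C:6]#[CH:5]>>COC[n:3]1[n:8][n:7][cH:5][c:6]1B(OC)OC`? Two of them, N3-C6 and N7-C5, and nothing is drawn as breaking outright. The step drawn here, read from left to right, is a 1,3-dipolar cycloaddition of an azide to an alkyne. What are the two molecules? The one on the left is an azide, a chain of three nitrogens, N3, N8 and N7, with a formal positive charge on the central N8 and a formal negative charge on the terminal N7. A methoxymethyl group sits on N3, joined through its methylene carbon. The one on the right is a terminal alkyne, with C6 triple-bonded to C5. And what do you find on those two carbons? C5 carries a hydrogen, and C6 carries a boron atom with two methoxy groups on it. Now look at what is new in the product: a five-membered ring of N3, N8, N7, C5 and C6, with no formal charge on N8 or N7. The boron-bearing C6 is now bonded to N3, the hydrogen-bearing C5 to N7, and C6-C5, a triple bond in the alkyne, is now a ring bond. The geometries come from B3LYP-D3(BJ)/def2-SVP; the barriers, electronic energies in the gas phase, count from the complex of the two partners. This step's barrier is 18.9 kcal/mol at B3LYP/def2-SVP and 18.0 kcal/mol at B3LYP-D3(BJ)/def2-SVP: it moves by -0.9 kcal/mol. The moves of 93 steps computed alike in its class have the median -1.0 kcal/mol; the middle eight tenths reach from -1.9 kcal/mol to +0.4 kcal/mol: this step lies inside that span. The class moves by -1.0 kcal/mol in the median, by less than its allowance; on a single step the median may help or not; on a next step computed alike the B3LYP/def2-SVP barrier and the class's median together estimate the barrier that B3LYP-D3(BJ)/def2-SVP would give, allowance 1.4 kcal/mol: the sum lay that near in eight of ten or more of the steps counted. Left as it stands, this step's 18.9 kcal/mol at B3LYP/def2-SVP lies 0.9 kcal/mol from its barrier at B3LYP-D3(BJ)/def2-SVP; counting the median in, the sum is 17.9 kcal/mol, the distance 0.1 kcal/mol: within the allowance. This step belongs to the 93 steps counted.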